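`[H]/N=[C:4](\[O:2]C)[C:9](N(C)C)=[CH2:5]`

Let us start with the bonds. Two bonds have to be made, C4-C5 forms and C9-O2 forms, and one has to go: C4-O2 breaks. You can read all of that from the reactant `[H]/N=[C:4](\[O:2]C)[C:9](N(C)C)=[CH2:5]` set beside the product `[H]/N=[C:4]1\[CH2:5][C:9]1(N(C)C)[O:2]C`.

What does that mean for the skeleton? In the reactant, C4 carries the imine nitrogen and the methoxy oxygen O2, and it is joined to C9. C9 holds the dimethylamino group and is doubly bonded to the methylene carbon C5. In the product the methoxy group stands on C9, next to the dimethylamino group, and C5 is tied to C4. C4, C5 and C9 are then all joined to one another, so the product has a ring of three carbons. Along the way C9-C5 drops to a single bond.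

And which atoms take part at the saddle point? O2, C4, C9 and C5, and there the reacting atoms form a ring of four atoms. The saddle point and the minima on both sides of it were optimised at B3LYP-D3(BJ)/def2-SVP; every other level enters as a single point on those geometries.

Now the questions for you. How high is the barrier for moving a methoxy group from one carbon to its neighbour while a ring closes? How does the number differ when another level is put on these same structures?

Before any energy you need the convention: barriers are counted from the minimum at the reactant end of the path; unless something else is named they are given in electronic energy, in the gas phase, at B3LYP-D3(BJ)/def2-SVP.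

With that settled, take the climb itself: the barrier in electronic energy above the minimum at the reactant end of the path in the gas phase, always with the saddle point and the minima on both sides as optimised at B3LYP-D3(BJ)/def2-SVP, comes to 79.4 kcal/mol at B3LYP-D3(BJ)/def2-SVP, 78.8 kcal/mol at B3LYP/def2-SVP and 79.8 kcal/mol at ωB97M-V/def2-TZVP.

What about the two ends of the path? The geometry's own level yields a reaction energy of 30.5 kcal/mol in electronic energy between the minima at the two ends of the path at B3LYP-D3(BJ)/def2-SVP in the gas phase. Next comes a reaction energy of 30.7 kcal/mol in electronic energy between the minima at the two ends of the path at B3LYP/def2-SVP//B3LYP-D3(BJ)/def2-SVP in the gas phase. The remaining level has a reaction energy of 29.4 kcal/mol in electronic energy between the minima at the two ends of the path at ωB97M-V/def2-TZVP//B3LYP-D3(BJ)/def2-SVP in the gas phase.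

Now the shifts in the barrier, in the same order of levels. Set against B3LYP-D3(BJ)/def2-SVP, B3LYP/def2-SVP//B3LYP-D3(BJ)/def2-SVP moves the barrier, counted from the minimum at the reactant end of the path, by 0.6 kcal/mol, which counts as about the same, both in electronic energy in the gas phase. Set against B3LYP-D3(BJ)/def2-SVP, ωB97M-V/def2-TZVP//B3LYP-D3(BJ)/def2-SVP moves the barrier, counted from the minimum at the reactant end of the path, by 0.4 kcal/mol, which counts as about the same, both in electronic energy in the gas phase.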